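How high is the barrier to swinging one aromatic ring past the other in this amide, and what does the rest of the molecule do meanwhile? Here is the drawing, with the atom labels kept on it: `COc1c[cH:13][c:2]([C:4]([NH:6]c2ccc(C(F)(F)F)cc2)=[O:11])[c:3](-[c:12]2[cH:7]ccc[c:10]2[O:9]C)[cH:8]1`. Start with the skeleton: C3-C12 joins a pair of benzene rings, and the ring holding C3 also carries a methoxy group para to C2. The source of coordinates and energies is the neural network potential OrbMol v2. The atoms at work sit on that single bond and on the ring carbons beside it. What happens here is a rotation about the bond that joins two aromatic rings, through the flat form. Next to the axis, C10 bears a methoxy group, C7 bears a hydrogen, C2 bears an acyl carbon and C8 bears a hydrogen. The acyl carbon C4 belongs to a secondary amide: it holds O11 and a nitrogen, and that nitrogen holds H6 and a phenyl ring with a trifluoromethyl group at its para position. That outer ring sits at the far end of the amide, away from C3-C12.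

The drawing leaves several things open. How far does the twist about C3-C12 travel? Which ring atoms pass each other on the way over, and what comes near what? Does H6 start out beside O9, and does it stay there? Does the amide hold still on its own bond?

Take the shape first. The twist about C3-C12 is about 85° in the starting form, 3° at the top of the barrier and about 65° in the final form. In the flat form C2 lines up with C7, and C8 with C10. The passage with C2 facing C10 was not computed. On the side we have, the contacts read as follows. At the top of the barrier, where C2 meets C7, C4···H7 is down to 2.07 Å. Where C8 passes C10, H8···O9 closes to 1.93 Å at the top of the barrier. At the top of the barrier the angle C8-C3-C12 comes to 120°; it is 117° in the starting form and 119° in the final form. At the top of the barrier C3-C12 stands at 1.51 Å; it is 1.50 Å in the starting form and 1.49 Å in the final form. The amide end tells its own story. At the top of the barrier H6···O9 stands at 5.7 Å; it is 2.1 Å in the starting form and 6.0 Å in the final form. C2-C4 turns as well on the way.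

Now the energies. Counting starts at the starting form, with gas-phase electronic energy, unless said otherwise. Getting over the top costs a 14.5 kcal/mol barrier in electronic energy. The path started from one initial conformer. With thermal terms in, the count gives 15.2 kcal/mol as the free energy of activation at 298 K (low modes treated after Grimme). The potential approximates ωB97M-V/def2-TZVPD. The end lies 3.5 kcal/mol above the start in electronic energy. The free energy of the step at 298 K comes to 2.9 kcal/mol. The same numbers leave 11.0 kcal/mol in electronic energy for the reverse step.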